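`C/[C:9]([CH3:3])=[CH:8]/[CH:5]=[N:2]/C1CC1`

The bonds I have to deal with are H3-N2 and H3-C3, in this reaction: `C/[C:9]([CH3:3])=[CH:8]/[CH:5]=[N:2]/C1CC1>>C[C:9](=[CH2:3])/[CH:8]=[CH:5]\[NH:2]C1CC1`.

H3-N2 forms. H3-C3 breaks. That makes one new bond and one lost bond, and both belong to the same hydrogen.

Now I check the heavy atoms. In the reactant, C3 is a methyl carbon on C9. C9 carries a second methyl group, and that group stays as drawn. N2 is the imine nitrogen. It carries the three-membered ring on both sides of the arrow. Between C3 and N2 lie C9, C8 and C5, so the chain has five atoms. The hydrogen sits at one end of that chain on the left and at the other end on the right.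

The drawn bonds change along the chain as well. C3-C9 rises to a double bond. C9-C8 drops to a single bond. C8-C5 rises to a double bond. C5-N2 drops to a single bond. I am settled on that reading of the structures.

The step drawn here, read from left to right, is a [1,5] sigmatropic shift of hydrogen from a methyl group, cis to the imine carbon and facing the lone pair of nitrogen, to the nitrogen of a 1-azadiene, giving a dienamine.

Three questions stay open. How high is the saddle point? What does each level give for the same structures? How far does each number lie from the number at the level of the optimisation?

I take the saddle point and the minima on both sides as optimised at B3LYP-D3(BJ)/def2-SVP. Every other level here is a single point on those structures. The level is B3LYP-D3(BJ)/def2-SVP in the gas phase and the energies are given in electronic energy, unless something else is named; a barrier is counted from the reactant at its lowest located minimum.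

I begin with the barrier. The climb from the reactant comes out as a barrier of 28.6 kcal/mol in electronic energy above the reactant at its lowest located minimum at B3LYP-D3(BJ)/def2-SVP in the gas phase. The first single point brings a barrier of 31.0 kcal/mol in electronic energy above the reactant at its lowest located minimum at B3LYP-D3(BJ)/def2-TZVP//B3LYP-D3(BJ)/def2-SVP in the gas phase. The second brings a barrier of 28.8 kcal/mol in electronic energy above the reactant at its lowest located minimum at PBE0-D3(BJ)/def2-TZVP//B3LYP-D3(BJ)/def2-SVP in the gas phase. The third brings a barrier of 32.0 kcal/mol in electronic energy above the reactant at its lowest located minimum at ωB97X-D/def2-TZVP//B3LYP-D3(BJ)/def2-SVP in the gas phase.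

Now I turn to the two ends of the step. The optimised structures carry a reaction energy of 6.0 kcal/mol in electronic energy between the separate, relaxed molecules of the two sides at B3LYP-D3(BJ)/def2-SVP in the gas phase. The first single point brings a reaction energy of 6.5 kcal/mol in electronic energy between the separate, relaxed molecules of the two sides at B3LYP-D3(BJ)/def2-TZVP//B3LYP-D3(BJ)/def2-SVP in the gas phase. The second brings a reaction energy of 6.2 kcal/mol in electronic energy between the separate, relaxed molecules of the two sides at PBE0-D3(BJ)/def2-TZVP//B3LYP-D3(BJ)/def2-SVP in the gas phase. The third brings a reaction energy of 5.7 kcal/mol in electronic energy between the separate, relaxed molecules of the two sides at ωB97X-D/def2-TZVP//B3LYP-D3(BJ)/def2-SVP in the gas phase.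

That leaves the last question, and I keep the same order of levels for it. I start with the first single point and its distance from the barrier of the optimisation level.

Going from B3LYP-D3(BJ)/def2-SVP to B3LYP-D3(BJ)/def2-TZVP//B3LYP-D3(BJ)/def2-SVP, in electronic energy in the gas phase, raises the barrier, counted from the reactant at its lowest located minimum, by 2.4 kcal/mol.

I move on to the second single point.

Going from B3LYP-D3(BJ)/def2-SVP to PBE0-D3(BJ)/def2-TZVP//B3LYP-D3(BJ)/def2-SVP, in electronic energy in the gas phase, moves the barrier, counted from the reactant at its lowest located minimum, by 0.2 kcal/mol, which counts as about the same.

I finish with the third.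

Going from B3LYP-D3(BJ)/def2-SVP to ωB97X-D/def2-TZVP//B3LYP-D3(BJ)/def2-SVP, in electronic energy in the gas phase, raises the barrier, counted from the reactant at its lowest located minimum, by 3.4 kcal/mol.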